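Look first at what sits on the reacting atoms. In `C[C:5](C)=[C:7]=O`, C5 carries two methyl groups and is double-bonded to C7, and C7 carries the oxygen. In `C[C:6]#[C:8]c1ccco1`, a triple bond joins C6, which carries a methyl group, to C8, which carries a furan ring. Now put the two side by side: `C[C:5](C)=[C:7]=O.C[C:6]#[C:8]c1ccco1>>C[C:5]1(C)[C:7](=O)[C:6](C)=[C:8]1c1ccco1`. What changes? C5-C8 forms and C7-C6 forms. C5-C7 drops to a single bond, and C6-C8, drawn triple on the left, is drawn double on the right. The product carries a four-membered ring.

The step drawn here, read from left to right, is a [2+2] cycloaddition of a ketene with an alkyne to a cyclobutenone.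

What would you forecast from the structures alone? The forecaster reasoned that the furan ring should lower the barrier by bearing partial positive charge at C8 in the transition state. It reasoned that an alkyne should be a harder partner than an alkene because its carbons must rehybridize inside a four-membered ring. The two methyl groups on C5 should raise the barrier somewhat. The forecaster reasoned that the whole step trades pi bonds for new sigma bonds. The four-membered ring should cost stability, and conjugation with the furan ring should recover part of it. The forecaster expected a strongly exothermic step.

So how high is the climb? You need a convention before you can quote any number. Unless something else is named, an energy here is an electronic energy at ωB97M-V/def2-TZVP on geometries from B3LYP-D3(BJ)/def2-SVP in the gas phase, and a barrier is counted from the complex of the two partners. The calculation gives a barrier of 25.0 kcal/mol in electronic energy above the complex of the two partners at ωB97M-V/def2-TZVP//B3LYP-D3(BJ)/def2-SVP in the gas phase. The blind forecast of 24.0 kcal/mol for the barrier in electronic energy above the complex of the two partners at ωB97M-V/def2-TZVP//B3LYP-D3(BJ)/def2-SVP in the gas phase came out 1.0 kcal/mol too low, which counts as a hit.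

Is that the only number you could quote for this saddle point? Hold the geometries still and vary the level. On the geometries optimised at B3LYP-D3(BJ)/def2-SVP, the saddle point's and those of the minima on both sides, the barrier in electronic energy above the complex of the two partners in the gas phase comes to 19.5 kcal/mol at B3LYP-D3(BJ)/def2-SVP, 20.1 kcal/mol at B3LYP/6-31G(d), 20.0 kcal/mol at B3LYP-D3(BJ)/def2-TZVP, 24.1 kcal/mol at ωB97X-D/def2-SVP and 25.0 kcal/mol at ωB97M-V/def2-TZVP.

Now compare each of these with the level that supplied the geometries. Take the first pair. Going from B3LYP-D3(BJ)/def2-SVP to B3LYP/6-31G(d)//B3LYP-D3(BJ)/def2-SVP, in electronic energy in the gas phase, moves the barrier, counted from the complex of the two partners, by 0.6 kcal/mol, which counts as about the same. Here is the second pair. Going from B3LYP-D3(BJ)/def2-SVP to B3LYP-D3(BJ)/def2-TZVP//B3LYP-D3(BJ)/def2-SVP, in electronic energy in the gas phase, moves the barrier, counted from the complex of the two partners, by 0.5 kcal/mol, which counts as about the same. One pair remains. Going from B3LYP-D3(BJ)/def2-SVP to ωB97X-D/def2-SVP//B3LYP-D3(BJ)/def2-SVP, in electronic energy in the gas phase, raises the barrier, counted from the complex of the two partners, by 4.6 kcal/mol.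

Where does the step lead? The geometries' own level reaches a reaction energy in electronic energy between the minima at the two ends of the path at B3LYP-D3(BJ)/def2-SVP in the gas phase that comes to -44.2 kcal/mol. The path ends with a reaction energy in electronic energy between the minima at the two ends of the path at ωB97M-V/def2-TZVP//B3LYP-D3(BJ)/def2-SVP in the gas phase that comes to -44.0 kcal/mol. The blind forecast of -36.0 kcal/mol for the reaction energy in electronic energy between the minima at the two ends of the path at ωB97M-V/def2-TZVP//B3LYP-D3(BJ)/def2-SVP in the gas phase came out 8.0 kcal/mol too high.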